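Start with the groups around the reacting atoms in `CC[C:8](C)=[N+:2]=[N-:4].CC[C:1]#[CH:6]>>CC[C@@:8]1(C)[N:2]=[N:4][CH:6]=[C:1]1CC`: C8 carries a methyl group and an ethyl group, C1 an ethyl group, C6 one hydrogen, and N4 nothing beyond N2. As drawn, from left to right, this step is a 1,3-dipolar cycloaddition of a diazo compound to an alkyne.

What does the left side hold? Two molecules. In the diazo compound, C8 is doubly bonded to N2 and N2 to N4, with a formal positive charge on N2 and a formal negative charge on N4. In the alkyne, C1 and C6 share a triple bond, and C6 stands at the end of the chain. And the right side? You see one neutral molecule with a ring of five atoms, in the order C8, N2, N4, C6, C1. Which bonds are new? C8-C1 forms, and N4-C6 forms. Which are gone? No bond breaks as drawn: C8-N2 drops to a single bond, and C1-C6 is a double bond in the product. The formal charges on N2 and N4 are gone too. What stands at C8 now? Four different groups, methyl, ethyl, N2 and C1, and the product is drawn with one configuration at that centre.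

The two levels differ in how the energy is computed, not in the structures: the geometries are those of B3LYP-D3(BJ)/def2-SVP; a reaction energy is the difference between the separate, relaxed molecules of the two sides; all energies are electronic energies in the gas phase. This step's reaction energy reads -57.3 kcal/mol at B3LYP-D3(BJ)/def2-SVP and -52.1 kcal/mol at B3LYP-D3(BJ)/def2-TZVP: a shift of +5.2 kcal/mol. Over 479 counted steps of this class, shifts run from +4.5 kcal/mol to +7.5 kcal/mol in eight cases of ten, with a median of +5.4 kcal/mol; among those counted, this step lies inside that span. With a further step of this class in hand, add 5.4 kcal/mol to the value at B3LYP-D3(BJ)/def2-SVP, and the result estimates that step's reaction energy at B3LYP-D3(BJ)/def2-TZVP, allowing 2.1 kcal/mol, that span's farthest reach from its median; the margin is on the shift between the two levels alone, not on how accurate either level is. On this step: -57.3 kcal/mol plus 5.4 kcal/mol gives -51.9 kcal/mol, where B3LYP-D3(BJ)/def2-TZVP gives -52.1 kcal/mol; the two values lie 0.2 kcal/mol apart, inside the margin. This step's reaction energy is better taken from ωB97M-V/def2-TZVP, which on the same geometries gives -60.6 kcal/mol.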